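`CCC(=O)CC[C@@:7](C)([CH3:6])[Se@@:5](C)=[O:9]`

On the reacting carbon C7 of `CCC(=O)CC[C@@:7](C)([CH3:6])[Se@@:5](C)=[O:9]` sit four groups: the selenium atom Se5, the methyl carbon C6 with its hydrogen H6, another methyl group, and a chain of two methylene groups leading to a ketone carbonyl that carries an ethyl group. Se5 in turn bears a methyl group and O9, drawn with a double bond. The product side holds `CCC(=O)CC[C:7](C)=[CH2:6]` and `C[Se:5][OH:9]`. The step drawn here, read from left to right, is a selenoxide syn elimination. One product is an unsaturated ketone: the same chain ends at C7, which bears one methyl group and the methylene end C6. The other is a selenium compound in which Se5 bears a methyl group and a single bond to O9, and O9 carries the former H6. H6-O9 is the new bond on the product side. H6-C6 and C7-Se5 are gone. H6 passes from C6 to O9. C6-C7 rises to a double bond. The selenium-oxygen bond, drawn double in the reactant, is drawn single in the product. The two methyl groups on C7 are alike as drawn, and the labelled one, C6, is the one that gives up H6. Electronic energies in the gas phase are used throughout; the geometries come from B3LYP-D3(BJ)/def2-SVP and stay the same at both levels; reaction energies are differences between the separate, relaxed molecules of the two sides. From M06-2X/def2-TZVP to ωB97M-V/def2-TZVP this step's reaction energy goes from 4.9 kcal/mol to 5.6 kcal/mol: a shift of +0.7 kcal/mol. Within the class, over 99 counted steps, the shift has its median at +1.0 kcal/mol; +0.6 kcal/mol to +1.4 kcal/mol holds eight of ten; among those counted, this step lies inside that span. For a further step in this class, its reaction energy at M06-2X/def2-TZVP plus 1.0 kcal/mol stands for the one at ωB97M-V/def2-TZVP, allowing 0.4 kcal/mol, that span's farthest reach from its median; the margin is on the shift between the two levels alone, not on how accurate either level is. Worked on this step, 4.9 kcal/mol plus 1.0 kcal/mol makes 5.9 kcal/mol; the value computed at ωB97M-V/def2-TZVP is 5.6 kcal/mol; the difference, 0.3 kcal/mol, is inside the margin.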